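`C[N+:2](C)([O-:3])[CH2:6][CH2:7]C(=O)C(F)(F)F`

H7-O3 has to form, H7-C7 and C6-N2 have to break, and C7-C6 rises to a double bond, all in the same step. The whole event sits on a two-carbon stretch of chain. C6 carries N2, and C7 is its neighbour and holds H7. N2 bears two methyl groups and a formal positive charge, and O3 on N2 bears the formal negative charge, so the atom that takes up H7 belongs to the same molecule as the H7 it takes. Written out for the trifluoroacetyl member, the reaction is `C[N+:2](C)([O-:3])[CH2:6][CH2:7]C(=O)C(F)(F)F>>C[N:2](C)[OH:3].O=C(C(F)(F)F)[CH:7]=[CH2:6]`. One product is `CN(C)O`, the same in all eight members. The other is the alkene, here `C=CC(=O)C(F)(F)F`.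

What differs from member to member is the group on C7, the carbon that gives up H7. That group is bonded directly to a reacting atom every time, so it helps to sort the members by the atom that joins the group to C7. In three members it is a carbonyl carbon: the trifluoroacetyl member `C[N+:2](C)([O-:3])[CH2:6][CH2:7]C(=O)C(F)(F)F`, the dimethylcarbamoyl member `CN(C)C(=O)[CH2:7][CH2:6][N+:2](C)(C)[O-:3]` and the formyl member `C[N+:2](C)([O-:3])[CH2:6][CH2:7]C=O`. In the acetyl(methyl)amino member `CC(=O)N(C)[CH2:7][CH2:6][N+:2](C)(C)[O-:3]` it is a nitrogen, and that nitrogen carries the carbonyl. The pentafluoroethyl member `C[N+:2](C)([O-:3])[CH2:6][CH2:7]C(F)(F)C(F)(F)F` has a carbon with two fluorines on C7, with a trifluoromethyl end beyond it. Three members remain, each with a carbon bearing hydrogen on C7: the isobutyl member `CC(C)C[CH2:7][CH2:6][N+:2](C)(C)[O-:3]`, the cyclopropyl member `C[N+:2](C)([O-:3])[CH2:6][CH2:7]C1CC1` and the cyanomethyl member `C[N+:2](C)([O-:3])[CH2:6][CH2:7]CC#N`, where the cyano group stands one carbon away from C7.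

Two open questions, then. How high is the climb to the transition state in each member? And which other quantity changes along with it?

Conventions for everything below: barriers are counted from the reactant at its lowest located minimum; unless something else is named they are given in electronic energy, in the gas phase, at ωB97M-V/def2-TZVP//B3LYP-D3(BJ)/def2-SVP.

I'll take the members in pairs, each one once. Starting with a carbonyl member and a member from the hydrogen-bearing group, the barrier in electronic energy above the reactant at its lowest located minimum at ωB97M-V/def2-TZVP//B3LYP-D3(BJ)/def2-SVP in the gas phase for the trifluoroacetyl member, 11.8 kcal/mol, is lower than that for the isobutyl member, 28.8 kcal/mol. The next pair is built the same way, and here the barrier in electronic energy above the reactant at its lowest located minimum at ωB97M-V/def2-TZVP//B3LYP-D3(BJ)/def2-SVP in the gas phase for the cyclopropyl member, 29.3 kcal/mol, is higher than that for the dimethylcarbamoyl member, 16.5 kcal/mol. Setting the cyano group beside the fluorines, the barrier in electronic energy above the reactant at its lowest located minimum at ωB97M-V/def2-TZVP//B3LYP-D3(BJ)/def2-SVP in the gas phase for the cyanomethyl member, 25.6 kcal/mol, is higher than that for the pentafluoroethyl member, 19.6 kcal/mol. For the two members still open, the barrier in electronic energy above the reactant at its lowest located minimum at ωB97M-V/def2-TZVP//B3LYP-D3(BJ)/def2-SVP in the gas phase for the acetyl(methyl)amino member, 30.0 kcal/mol, is higher than that for the formyl member, 10.8 kcal/mol. All eight sit within a range of 19.2 kcal/mol between the lowest and the highest value of the barrier in electronic energy above the reactant at its lowest located minimum at ωB97M-V/def2-TZVP//B3LYP-D3(BJ)/def2-SVP in the gas phase in the series.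

One quantity at a time. Next up is the length of C6-N2, the bond that ties N2 to the chain, at the transition state. In rising order of the length of C6-N2 at the transition state: the trifluoroacetyl member, 1.62 Å, and the formyl member, 1.63 Å, about the same; the dimethylcarbamoyl member, 1.69 Å; the pentafluoroethyl member, 1.84 Å; the acetyl(methyl)amino member, 1.99 Å, and the cyanomethyl member, 2.01 Å, about the same; the cyclopropyl member, 2.05 Å, and the isobutyl member, 2.07 Å, about the same.

Does that distance go along with the barrier here?

Among the eight members, in twenty-three of the twenty-four pairs that differ in both, the lower barrier in electronic energy above the reactant at its lowest located minimum at ωB97M-V/def2-TZVP//B3LYP-D3(BJ)/def2-SVP in the gas phase goes with the shorter C6-N2 distance at the transition state, in the other one with the longer; in one further pair the barrier differs though that distance does not.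

Now to how evenly the bonds change. For everything on this point, the bond orders are of Wiberg's kind, in the IAO basis, at B3LYP-D3(BJ)/def2-SVP. How evenly do H7-O3, H7-C7 and C6-N2 move across the eight members? In rising order of the synchronicity at the transition state: the formyl member, 0.68, and the trifluoroacetyl member, 0.68, about the same; the dimethylcarbamoyl member, 0.74; the pentafluoroethyl member, 0.88; the acetyl(methyl)amino member, 0.96, and the cyanomethyl member, 0.97, and the isobutyl member, 0.97, and the cyclopropyl member, 0.98, about the same.

Member by member, a few particulars are worth keeping. For the trifluoroacetyl member, the transition state of the trifluoroacetyl member is early, and on average the three forming and breaking bonds stand at 36% of their change in bond order at the transition state of the trifluoroacetyl member. Looking at its three bonds in turn, at the transition state of the trifluoroacetyl member, C6-N2 is less advanced than H7-O3, while H7-C7 and H7-O3 are about equally far along at the transition state of the trifluoroacetyl member. The formyl member is next: the transition state of the formyl member is early, and on average the three forming and breaking bonds stand at 39% of their change in bond order at the transition state of the formyl member. Its bonds to H7 against its bond to N2 give this: H7-C7 is further along than C6-N2 at the transition state of the formyl member.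

Where does H7 stand between C7 and O3 in the other members? The saddle point of the dimethylcarbamoyl member has 1.17 Å for H7-O3 and 1.48 Å for H7-C7 and 1.69 Å for C6-N2 at the transition state of the dimethylcarbamoyl member. For that same member, at the transition state of the dimethylcarbamoyl member, C6-N2 is less advanced than H7-C7. The pentafluoroethyl saddle point has 1.18 Å for H7-O3 and 1.44 Å for H7-C7 and 1.84 Å for C6-N2 at the transition state of the pentafluoroethyl member, and there H7-C7 is further along than C6-N2 at the transition state of the pentafluoroethyl member. The cyclopropyl saddle point has 1.27 Å for H7-O3 and 1.35 Å for H7-C7 and 2.05 Å for C6-N2 at the transition state of the cyclopropyl member. To close the notes on that member, H7-O3, H7-C7 and C6-N2 are about equally far along at the transition state of the cyclopropyl member, and on average the three forming and breaking bonds stand at 53% of their change in bond order at the transition state of the cyclopropyl member.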